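The bonds to be made in `CC[C:8]#[N+:3][N-:4]C.C[C:6]#[C:5]Br>>CC[c:8]1[n:3][n:4](C)[c:5](Br)[c:6]1C` are C8-C6 and N4-C5. As drawn, from left to right, this step is a 1,3-dipolar cycloaddition of a nitrile imine to an alkyne. The nitrile imine `CC[C:8]#[N+:3][N-:4]C` contains a chain of three atoms, C8, N3 and N4: C8 carries an ethyl group and is triple-bonded to N3, N3 carries the formal positive charge, and N4 carries the formal negative charge and a methyl group. The alkyne `C[C:6]#[C:5]Br` has a triple bond between C6 and C5, with a methyl group on C6 and a bromine atom on C5. C8-N3 and C6-C5, each triple as drawn, each become a double bond in the drawn product. The product `CC[c:8]1[n:3][n:4](C)[c:5](Br)[c:6]1C` is a pyrazole, whose five-membered ring runs through N3, N4, C5, C6 and C8 and carries no formal charge; on that ring the ethyl group stands at C8, the methyl groups at C6 and N4, and the bromine atom at C5. Gas phase, electronic energies, barriers from the separated molecules; the geometries come from B3LYP-D3(BJ)/def2-SVP. This step's barrier is 13.1 kcal/mol at B3LYP/def2-SVP and 5.7 kcal/mol at B3LYP-D3(BJ)/def2-SVP: it moves by -7.4 kcal/mol. Of its class 112 steps are computed alike: for them that move has a median of -6.0 kcal/mol, and eight of ten lie between -7.6 kcal/mol and -4.8 kcal/mol: this step lies inside that span. For a next step of this class computed alike, add the class's median to its barrier at B3LYP/def2-SVP and allow 1.6 kcal/mol either way for the barrier at B3LYP-D3(BJ)/def2-SVP: the sum lay that near in eight of ten or more of the steps counted. If nothing is added, this step's barrier at B3LYP/def2-SVP is 7.4 kcal/mol off the one at B3LYP-D3(BJ)/def2-SVP; adding the median gives 7.1 kcal/mol and leaves 1.4 kcal/mol: within the allowance. The 112 steps counted include this step.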